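In `[N-:8]=[N+:1]=[O:5].CC(=O)OC[C:6]1=[CH:4]CCCC1>>CC(=O)OC[C@@:6]12CCCC[C@@H:4]1[N:8]=[N:1][O:5]2` the bonds to be made are O5-C6 and N8-C4. As drawn, from left to right, this step is a 1,3-dipolar cycloaddition of nitrous oxide to an alkene.

What stands on the left? Nitrous oxide is a chain of three atoms, N8, N1 and O5, joined by two double bonds, with a negative formal charge on the terminal N8 and a positive one on the central N1. The alkene is a cyclohexene whose double bond joins C6 and C4.

What sits at the two alkene carbons? C6 carries, beside its ring neighbour, a methylene group bearing the oxygen of an acetate ester. C4 carries one hydrogen and a ring methylene.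

Which bonds give something up? No pair of atoms comes apart. O5-N1 drops to a single bond, and C6-C4 drops to a single bond.

What stands on the right? The product is one uncharged bicyclic molecule. Its new ring holds C6, C4, N8, N1 and O5, five atoms in all, with a double bond between the two nitrogens, and it shares C6-C4 with the carbocycle. C6 now bears no hydrogen, C4 keeps its one, and both are drawn as stereocentres.

The geometries come from B3LYP-D3(BJ)/def2-SVP and stay the same at both levels; a reaction energy is the difference between the separate, relaxed molecules of the two sides; electronic energies in the gas phase are used throughout. At B3LYP-D3(BJ)/def2-SVP this step's reaction energy is -7.7 kcal/mol; at B3LYP-D3(BJ)/def2-TZVP it is -2.9 kcal/mol: a shift of +4.8 kcal/mol. Within the class, over 284 counted steps, shifts run from +3.4 kcal/mol to +4.7 kcal/mol in eight cases of ten, with a median of +4.0 kcal/mol; this step, one of those counted, lies over that span. As to a further step of the class, add 4.0 kcal/mol to its reaction energy at B3LYP-D3(BJ)/def2-SVP to estimate the one at B3LYP-D3(BJ)/def2-TZVP, with a margin of 0.7 kcal/mol (how far that span reaches from its median); it is the shift's spread that the margin measures: how near either level comes to the true value is another matter. On this step: -7.7 kcal/mol plus 4.0 kcal/mol gives -3.7 kcal/mol; at B3LYP-D3(BJ)/def2-TZVP the calculation gives -2.9 kcal/mol, 0.8 kcal/mol away, outside the margin; if the 4.0 kcal/mol is left out, the gap comes to 4.8 kcal/mol. This step's reaction energy is better taken from ωB97M-V/def2-TZVP, which on the same geometries gives -12.3 kcal/mol.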